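`Fc1cc(F)cc([C:8]#[N+:6][CH-:1]/[CH:5]=[CH:10]\[CH3:4])c1`

Let us begin at the board with what the drawing gives us. C8 is the nitrile carbon: it carries a phenyl ring with two fluorines and is triply bonded to N6, which bears the formal plus charge. Next to N6 sits C1, with the formal minus charge, and from C1 a chain runs through C5 and C10 to C4, a methyl carbon at the end of the chain. H4 sits on that methyl carbon.

Here is the step: `Fc1cc(F)cc([C:8]#[N+:6][CH-:1]/[CH:5]=[CH:10]\[CH3:4])c1>>Fc1cc(F)cc(/[CH:8]=[N:6]/[CH:1]=[CH:5]\[CH:10]=[CH2:4])c1`

The step drawn here, read from left to right, is a [1,6] shift of hydrogen from a methyl group, cis to the dipole on the far carbon of the vinyl group, to the nitrile carbon of a C-vinyl nitrile ylide, giving a 2-azatriene.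

We read the changes off the two sides. H4-C4 breaks and H4-C8 forms. C4-C10 rises to a double bond, C10-C5 drops to a single bond, C5-C1 rises to a double bond, and N6-C8 drops from a triple to a double bond. Between the two ends lies a saddle point, and we have questions for it. How high is the barrier? How many numbers can claim that name? From where do we count?

To answer, we fix our terms: here the level is ωB97M-V/def2-TZVP//B3LYP-D3(BJ)/def2-SVP in the gas phase, energies are told in electronic energy and a barrier is measured from the reactant at its lowest located minimum, save where something else is named. For this step the calculation finds a 14.5 kcal/mol barrier at ωB97M-V/def2-TZVP//B3LYP-D3(BJ)/def2-SVP in the gas phase, in electronic energy, above the reactant at its lowest located minimum.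

Now we walk through the kinds of energy, starting from that bare electronic value. Zero-point energy is the vibrational energy that a molecule keeps even in its lowest vibrational state. Including it, we have a 12.5 kcal/mol barrier at ωB97M-V/def2-TZVP//B3LYP-D3(BJ)/def2-SVP in the gas phase, in electronic energy with zero-point energy, above the reactant at its lowest located minimum. Going from electronic energy to electronic energy with zero-point energy at B3LYP-D3(BJ)/def2-SVP in the gas phase lowers the barrier, counted from the reactant at its lowest located minimum, by 2.0 kcal/mol.

Next comes an 11.5 kcal/mol barrier at ωB97M-V/def2-TZVP//B3LYP-D3(BJ)/def2-SVP in the gas phase, in enthalpy, above the reactant at its lowest located minimum. Then free energy enters, and we write down a 14.8 kcal/mol barrier at ωB97M-V/def2-TZVP//B3LYP-D3(BJ)/def2-SVP in the gas phase, in free energy (harmonic, 1 atm), above the reactant at its lowest located minimum. Going from electronic energy to free energy (harmonic, 1 atm) at B3LYP-D3(BJ)/def2-SVP in the gas phase moves the barrier, counted from the reactant at its lowest located minimum, by 0.3 kcal/mol: the two values count as about the same.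

Treating the low modes differently, we come to a 14.0 kcal/mol barrier at ωB97M-V/def2-TZVP//B3LYP-D3(BJ)/def2-SVP in the gas phase, in free energy (low modes after Grimme, 1 atm), above the reactant at its lowest located minimum.

What about the standard state? The harmonic treatment brings a 14.8 kcal/mol barrier at ωB97M-V/def2-TZVP//B3LYP-D3(BJ)/def2-SVP in the gas phase, in free energy (harmonic, 1 M), above the reactant at its lowest located minimum. With the low modes treated as before, we write a 14.0 kcal/mol barrier at ωB97M-V/def2-TZVP//B3LYP-D3(BJ)/def2-SVP in the gas phase, in free energy (low modes after Grimme, 1 M), above the reactant at its lowest located minimum.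

Where does the count begin? So far every barrier starts from the reactant at its lowest located minimum. The minimum at the reactant end of the path is a starting point of its own. Back in electronic energy, the count from there gives a 13.4 kcal/mol barrier at ωB97M-V/def2-TZVP//B3LYP-D3(BJ)/def2-SVP in the gas phase, in electronic energy, above the minimum at the reactant end of the path.

Where does the step lead? The step has a -18.9 kcal/mol reaction energy at B3LYP-D3(BJ)/def2-SVP in the gas phase, in electronic energy, between the minima at the two ends of the path. Our path ends with a -23.3 kcal/mol reaction energy at ωB97M-V/def2-TZVP//B3LYP-D3(BJ)/def2-SVP in the gas phase, in electronic energy, between the minima at the two ends of the path.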